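`FC(F)[C:5]#[N+:1][S-:7].C[C:8](C)=[CH:2]c1ccco1>>C[C:8]1(C)[S:7][N:1]=[C:5](C(F)F)[C@@H:2]1c1ccco1`

`C[C:5]#[N+:1][S-:7].C[C:8](C)=[CH:2]c1ccco1>>C[C:5]1=[N:1][S:7][C:8](C)(C)[C@H:2]1c1ccco1`

The two reactions drawn here belong to one class: read from left to right, each is a 1,3-dipolar cycloaddition of a nitrile sulfide to an alkene.

The difluoromethyl member and the methyl member share one alkene: C8 carries two methyl groups and is doubly bonded to C2, and C2 carries one hydrogen and a furan ring, attached through the ring carbon next to the ring oxygen. In each member the other reactant is a nitrile sulfide, an open chain of C5, N1 and S7, with C5 triply bonded to N1, a formal positive charge on N1 and a formal negative charge on S7. In both members two bonds form: C5-C2 joins the nitrile carbon to the alkene carbon that bears the furan ring, and S7-C8 joins the sulfur to the alkene carbon that bears the two methyl groups. No bond breaks as drawn. C2-C8 drops to a single bond, and C5-N1 is drawn as a double bond in the product. The one group that is changed stands on C5: the difluoromethyl member has a difluoromethyl group there, and the methyl member has a methyl group. C5 gains a bond, so the changed group sits directly on a reacting atom. Each product is a neutral five-membered ring of one sulfur, one nitrogen and three carbon atoms. In that ring S7 is bonded to N1 and C8, and C2 is a stereocentre bearing the furan ring.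

The energies at both levels rest on the geometries optimised at B3LYP-D3(BJ)/def2-SVP; either member's barrier starts from the separated molecules; the kind of energy and the medium stay the same throughout: electronic energy, in the gas phase; two barriers that lie 1.0 kcal/mol or less apart count as too close to call.

The difluoromethyl member's barrier stands at 3.1 kcal/mol and the methyl member's at 7.6 kcal/mol at B3LYP-D3(BJ)/def2-SVP; the gap is 4.5 kcal/mol, and the lower barrier is the difluoromethyl member's.

At ωB97M-V/def2-TZVP the barrier is 7.5 kcal/mol for the difluoromethyl member and 11.3 kcal/mol for the methyl member; the difluoromethyl member's is the lower by 3.8 kcal/mol.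

Between B3LYP-D3(BJ)/def2-SVP and ωB97M-V/def2-TZVP the two barriers move by +4.4 kcal/mol (the difluoromethyl member) and +3.7 kcal/mol (the methyl member); the gap, the methyl member's barrier less the difluoromethyl member's, goes from +4.5 kcal/mol to +3.8 kcal/mol: a move of 0.7 kcal/mol.

Across 522 counted pairs of 364 reactions in this class, a gap moves by 0.4 kcal/mol in the median where a barrier moves by 5.1 kcal/mol (sizes alone), and by 0.8 kcal/mol or less in eight pairs of ten; the order that is called at B3LYP-D3(BJ)/def2-SVP, in 284 pairs, stands at ωB97M-V/def2-TZVP in 243, is turned round in none and is too close to call in 41; the count holds this pair too.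

If a further pair of this class is in question, the gap at ωB97M-V/def2-TZVP is usually found within 0.8 kcal/mol of the gap at B3LYP-D3(BJ)/def2-SVP; the barriers themselves move at least twice as far: 5.1 kcal/mol in the median against 0.4 kcal/mol; how true either level is lies outside these numbers.

For this pair the gap's move is 0.7 kcal/mol: within the 0.8 kcal/mol of eight in ten; the order of the two holds, with the difluoromethyl member the lower at B3LYP-D3(BJ)/def2-SVP as at ωB97M-V/def2-TZVP.

How often such an estimate holds was counted on some computed cases of the class; for further cases it may hold less often.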